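Which bonds have to be made and which broken, and between which labelled atoms, in `O=C(C(F)(F)F)[C:4]#[N+:9][S-:5].C/[CH:2]=[N:3]/C>>C[C@H:2]1[S:5][N:9]=[C:4](C(=O)C(F)(F)F)[N:3]1C`?

The step drawn here, read from left to right, is a 1,3-dipolar cycloaddition of a nitrile sulfide to an imine.

C4-N3 and S5-C2 are the new bonds on the product side. No bond is lost outright. N3-C2 drops to a single bond, and C4-N9, drawn triple on the left, is drawn double on the right.

What are the two molecules on the left? The nitrile sulfide `O=C([C:4]#[N+:9][S-:5])C(F)(F)F` is a chain of C4, N9 and S5, with a formal positive charge on N9 and a formal negative charge on S5. C4 also bears a carbonyl carbon, which carries a trifluoromethyl group. The imine `C/[CH:2]=[N:3]/C` has its double bond between C2 and N3. C2 bears a methyl group and a hydrogen, N3 bears a methyl group, and the two methyl groups are drawn on opposite sides of that double bond.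

What stands on the right? The product `C[C@H:2]1[S:5][N:9]=[C:4](C(=O)C(F)(F)F)[N:3]1C` is a neutral five-membered ring of one sulfur, two nitrogens and two carbons. In it, S5 lies between C2 and N9, and C4 lies between N9 and N3. N3 has three single bonds, to C2, C4 and its methyl group. C2 is drawn as a stereocentre of one configuration.

Each reaction energy is taken between the separate, relaxed molecules of the two sides; the comparison is of electronic energies in the gas phase; both levels are run on one set of geometries, from B3LYP-D3(BJ)/def2-SVP.

For this step the calculation gives a reaction energy of -45.7 kcal/mol at B3LYP-D3(BJ)/def2-SVP and of -52.5 kcal/mol at ωB97M-V/def2-TZVP, a shift of -6.8 kcal/mol.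

Within the class, over 69 counted steps, the shift has its median at -5.4 kcal/mol; -6.8 kcal/mol to -4.4 kcal/mol holds eight of ten; this step, one of those counted, lies at the lower end of that span.

On a further step of the class, the reaction energy at ωB97M-V/def2-TZVP is estimated as the one at B3LYP-D3(BJ)/def2-SVP less 5.4 kcal/mol; 1.4 kcal/mol is the margin, that span's farthest reach from its median; what the margin covers is the shift's spread among the counted steps, not the error of either level.

Worked on this step, -45.7 kcal/mol less 5.4 kcal/mol makes -51.1 kcal/mol; the calculation at ωB97M-V/def2-TZVP has -52.5 kcal/mol, a gap of 1.4 kcal/mol, inside the margin.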